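Start with what sits on the ring. The starting material `N#Cc1cccc([C@H:3]2[CH:9]=[CH:6][CH2:2]2)c1` is a four-membered carbon ring with one double bond, and one ring carbon carries an aryl group with a cyano group at the meta position. That carbon is C3, and it also bears one hydrogen. C3 has C9 on one side and the methylene carbon C2 on the other, while C9 and C6 hold the double bond and C6 is bonded to C2.

Anyone drawing the product can mark the changes. C3-C2 breaks. C3-C9 rises to a double bond and C6-C2 rises to a double bond, while C9-C6 drops to a single bond. The open chain then has the aryl group on C3 at one end and a bare methylene, C2, at the other.

Both paths change these same bonds. What separates them is the geometry of the alkene between C3 and C9: one path gives the Z-alkene `[CH2:2]=[CH:6]/[CH:9]=[CH:3]\c1cccc(C#N)c1`, the other the E-alkene `[CH2:2]=[CH:6]/[CH:9]=[CH:3]/c1cccc(C#N)c1`. In the Z-alkene the aryl group on C3 and the vinyl group on C9 stand on the same side of that alkene. In the E-alkene they stand on opposite sides.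

The forecaster reasoned that the two ends would twist in the same sense and that the aryl group would swing one way or the other on C3. It expected the group to turn outward on the E-alkene path and inward toward C2 on the Z-alkene path. It thought that an inward turn would bring the ring close to the hydrogens on C2. The forecaster argued that an outward turn would avoid this and would let the ring stay conjugated with the forming double bond between C3 and C9. It judged that the cyano group would be too remote to alter this. The forecaster expected that the E-alkene path would have the lower barrier. It also expected that the inward turn would add a definite gap between the two barriers.

What follows is electronic energy at ωB97M-V/def2-TZVP on geometries from B3LYP-D3(BJ)/def2-SVP in the gas phase wherever nothing else is named, with each barrier counted from the reactant at its lowest located minimum. The blind forecast that the E-alkene path would have the lower barrier holds: the barrier in electronic energy above the reactant at its lowest located minimum at ωB97M-V/def2-TZVP//B3LYP-D3(BJ)/def2-SVP in the gas phase on the Z-alkene path, 39.4 kcal/mol, is higher than that on the E-alkene path, 31.8 kcal/mol. Now the size of the gap. The blind forecast of 4.0 kcal/mol for the gap by which the E-alkene path would lie below the other, both barriers taken in electronic energy above the reactant at its lowest located minimum at ωB97M-V/def2-TZVP//B3LYP-D3(BJ)/def2-SVP in the gas phase, came out 3.6 kcal/mol too small.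

The E-alkene path is favoured over the Z-alkene path, of the paths computed: the barrier in electronic energy above the reactant at its lowest located minimum at ωB97M-V/def2-TZVP//B3LYP-D3(BJ)/def2-SVP in the gas phase of the E-alkene path lies 7.6 kcal/mol below that of the Z-alkene path.

What do the two transition states look like? The bond to watch at each one is C3-C2, the ring bond that has to go on both paths. Bond orders are Wiberg bond orders in the IAO basis, at B3LYP-D3(BJ)/def2-SVP. C3-C2 at the Z-alkene transition state, 2.20 Å, is longer than that bond at the E-alkene transition state, 2.15 Å. How far has that bond come on each path? The share of its change in bond order that C3-C2 has made at the Z-alkene transition state, 46%, and that at the E-alkene transition state, 44%, are about the same. And where along the path does each saddle point sit? The transition state is central in both paths.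

Next, the two ends of each path, ring against open chain. The reaction energy in electronic energy between the separate, relaxed molecules of the two sides at ωB97M-V/def2-TZVP//B3LYP-D3(BJ)/def2-SVP in the gas phase on the E-alkene path, -11.3 kcal/mol, is lower than that on the Z-alkene path, -9.0 kcal/mol.

And the barriers at the stage of the geometries? The barrier in electronic energy above the reactant at its lowest located minimum at B3LYP-D3(BJ)/def2-SVP in the gas phase on the Z-alkene path, 35.3 kcal/mol, is higher than that on the E-alkene path, 27.9 kcal/mol.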